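`CCS[C@H]1C[C@@:8]2(C)[N:6]=[CH:1][C@@H:7]1[N:4]=[N:3]2`

A methyl group on C8 and one hydrogen on C7 are what the two bridgehead carbons carry beyond their ring bonds in the reaction as drawn: `CCS[C@H]1C[C@@:8]2(C)[N:6]=[CH:1][C@@H:7]1[N:4]=[N:3]2>>CCS[C@H]1C[C:8](C)=[N:6][CH:1]=[CH:7]1.[N:4]#[N:3]`. As drawn, from left to right, this step is a retro-Diels-Alder loss of dinitrogen from the bicyclic adduct of an azine and an alkene.

The reactant, `CCS[C@H]1C[C@@:8]2(C)[N:6]=[CH:1][C@@H:7]1[N:4]=[N:3]2`, is one bicyclic molecule, and the right side of the arrow holds two molecules. In the reactant, C8 and C7 are joined by three bridges of two atoms each. One bridge consists of N3 and N4, linked by a double bond, with N3 bonded to C8 and N4 bonded to C7. A second consists of N6 and C1, also linked by a double bond, with N6 bonded to C8 and C1 bonded to C7. The third is all carbon: a methylene group bonded to C8, then a ring carbon bonded to C7. That ring carbon bears one hydrogen and the ethylthio group, attached through sulfur, and this places the ethylthio group on a direct neighbour of C7. Any two of the bridges close a six-membered ring with C8 and C7, which gives the reactant three such rings. N3, N4 and N6 bear no substituent, and C1 bears one hydrogen.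

Two bonds break: C8-N3 and N4-C7. These breaks detach N3 and N4 from the bicycle as dinitrogen, `[N:4]#[N:3]`, and N3-N4 rises to a triple bond. In the part that stays, C8-N6 rises to a double bond, C7-C1 rises to a double bond, and C1-N6 drops to a single bond. The methylene group and the carbon bearing the ethylthio group take part in none of these changes. The remaining product, `CCS[C@@H]1[CH:7]=[CH:1][N:6]=[C:8](C)C1`, is a single six-membered ring of five carbons and the nitrogen N6, in which C8 carries the methyl group and C7 and C1 each carry one hydrogen.

In this class one molecule passes through the saddle point; level, geometries and harmonic frequencies: B3LYP-D3(BJ)/def2-SVP; an ideal gas, 298.15 K, 1 atm; barriers count from the reactant at its lowest located minimum. From electronic to Gibbs free energy a barrier adds three changes: zero-point energy, thermal enthalpy, and entropy times minus the temperature. A correction of -1.3 kcal/mol leads from 6.7 kcal/mol in electronic energy to 5.4 kcal/mol in free energy. 214 reactions of the class are counted: their median correction is -2.2 kcal/mol, and four of five run from -2.4 kcal/mol to -1.9 kcal/mol; here it lies over that range. For a further reaction of the class: its electronic barrier less 2.2 kcal/mol, margin 0.3 kcal/mol: enough in at least four of five counted reactions. What the median correction gives here, 4.5 kcal/mol, misses the computed 5.4 kcal/mol by 0.9 kcal/mol: outside the margin.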